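As drawn in `N=[C:8]=[N:4]/[CH:7]=[CH:1]\N>>[H]/N=[C:8]1\[N:4]=[CH:7][CH:1]1N`, an amino group and one hydrogen sit on C1, one hydrogen sits on C7, N4 bears no hydrogen, and C8 carries a terminal imino group through a double bond. The steps classed with this one are steps that start from one molecule, taken from a public data set and computed anew; they share one pattern of bonds with it: a carbon-carbon bond forms, a carbon-nitrogen single bond becomes a double bond, a carbon-carbon double bond becomes a single bond and a carbon-nitrogen double bond becomes a single bond. The class takes in which changing bonds share an atom and leaves out all else in a structure; in size the members go up to 10 non-hydrogen atoms. The reactant is an open chain of six non-hydrogen atoms: the amino nitrogen, C1, C7, N4, C8 and the imino nitrogen. C7 and C1 share a carbon-carbon double bond, N4 is tied to C7 by a single bond, and C8 stands between two double bonds, one to N4 and one to the imino nitrogen. The new bond C1-C8 forms between the carbon bearing the amino group and the carbon flanked by those two double bonds. C7-C1 drops to a single bond. C7-N4 rises to a double bond. N4-C8 drops to a single bond. At the saddle point the reacting atoms form a ring of four atoms. The product is a four-membered ring in which C8 bears the imino group outside the ring and C1 now has four single bonds. Geometries from B3LYP-D3(BJ)/def2-SVP; on them electronic energies in the gas phase, barriers from the minimum at the reactant end of the path. From B3LYP/def2-SVP to B3LYP-D3(BJ)/def2-SVP this step's barrier goes from 60.4 kcal/mol to 60.2 kcal/mol: by -0.2 kcal/mol. For that change the class's median is -0.3 kcal/mol over 289 steps computed alike; eight of ten lie between -0.8 kcal/mol and +0.1 kcal/mol; this step lies inside that span. In the median the class hardly moves, by -0.3 kcal/mol: what matters is the allowance; for a next step computed alike expect the barrier at B3LYP-D3(BJ)/def2-SVP within 0.5 kcal/mol of its barrier at B3LYP/def2-SVP plus the class's median: it held in eight of ten or more of these steps. If nothing is added, this step's barrier at B3LYP/def2-SVP is 0.2 kcal/mol off the one at B3LYP-D3(BJ)/def2-SVP; with the median added the sum reads 60.1 kcal/mol and misses by 0.1 kcal/mol: within the allowance. The 289 steps counted include this step.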